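`O=C(C(F)(F)F)/[CH:5]=[CH:8]/COC/[CH:4]=[CH:3]/[CH:9]=[CH2:1]`

I start with what has to be made: C1-C5 and C4-C8 have to form. Here is the step as drawn: `O=C(C(F)(F)F)/[CH:5]=[CH:8]/COC/[CH:4]=[CH:3]/[CH:9]=[CH2:1]>>O=C(C(F)(F)F)[C@H:5]1[CH2:1][CH:9]=[CH:3][C@@H:4]2COC[C@@H:8]21`. The step drawn here, read from left to right, is an intramolecular Diels-Alder reaction.

I read the left side. C1, C9, C3 and C4 make a chain of four carbons with two double bonds, C1-C9 and C3-C4. C5-C8 is a third double bond, and C5 carries a carbonyl group that bears a trifluoromethyl group. C4 and C8 are tied to each other through a carbon, an oxygen and a carbon.

Now the right side. C1-C9 drops to a single bond. C3-C4 drops to a single bond. C5-C8 drops to a single bond. C9-C3 rises to a double bond. Each of those atom pairs stays joined, so nothing comes apart.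

I count the rings of the drawn product. There is a six-membered ring of carbons and a five-membered ring with the oxygen in it, and the two share one bond.

Next I fix the structures. The saddle point and the minima on both sides were optimised at B3LYP-D3(BJ)/def2-SVP. Every other level is a single point on those structures. The saddle point is cis at the ring fusion. It is also s-cis: the non-reacting carbonyl group on C5 has its oxygen on the same side of its bond to C5 as the double bond C5-C8.

Two questions stay open for me. How high is the barrier at each level? And how far does each level stand from the level of the geometry?

I pin down the convention: the level is B3LYP-D3(BJ)/def2-SVP in the gas phase, the energies are given in electronic energy and a barrier is counted from the reactant at its lowest located minimum, unless something else is named. For this step the calculation gives a barrier that comes to 17.2 kcal/mol in electronic energy above the reactant at its lowest located minimum at B3LYP-D3(BJ)/def2-SVP in the gas phase.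

I take the other levels one at a time, beginning with the one that shares the basis set of the geometry's level. That one gives a barrier that comes to 14.8 kcal/mol in electronic energy above the reactant at its lowest located minimum at PBE0-D3(BJ)/def2-SVP//B3LYP-D3(BJ)/def2-SVP in the gas phase. Next comes a barrier that comes to 18.7 kcal/mol in electronic energy above the reactant at its lowest located minimum at M06-2X/6-31G(d)//B3LYP-D3(BJ)/def2-SVP in the gas phase. I finish this round with a barrier that comes to 22.0 kcal/mol in electronic energy above the reactant at its lowest located minimum at ωB97X-D/6-311+G(d,p)//B3LYP-D3(BJ)/def2-SVP in the gas phase.

Now the other end of the path. What does the product lie at? I begin with a reaction energy that comes to -32.6 kcal/mol in electronic energy between the reactant and the product, each at its lowest located minimum at B3LYP-D3(BJ)/def2-SVP in the gas phase. In the same order of levels I note a reaction energy that comes to -43.1 kcal/mol in electronic energy between the reactant and the product, each at its lowest located minimum at PBE0-D3(BJ)/def2-SVP//B3LYP-D3(BJ)/def2-SVP in the gas phase. Then I note a reaction energy that comes to -39.4 kcal/mol in electronic energy between the reactant and the product, each at its lowest located minimum at M06-2X/6-31G(d)//B3LYP-D3(BJ)/def2-SVP in the gas phase. The remaining entry is a reaction energy that comes to -37.2 kcal/mol in electronic energy between the reactant and the product, each at its lowest located minimum at ωB97X-D/6-311+G(d,p)//B3LYP-D3(BJ)/def2-SVP in the gas phase.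

Back to the barrier, and to my second question. I keep the same order.

Set against B3LYP-D3(BJ)/def2-SVP, PBE0-D3(BJ)/def2-SVP//B3LYP-D3(BJ)/def2-SVP lowers the barrier, counted from the reactant at its lowest located minimum, by 2.4 kcal/mol; both barriers are in electronic energy in the gas phase.

Then I take the next level: set against B3LYP-D3(BJ)/def2-SVP, M06-2X/6-31G(d)//B3LYP-D3(BJ)/def2-SVP raises the barrier, counted from the reactant at its lowest located minimum, by 1.5 kcal/mol; both barriers are in electronic energy in the gas phase.

One level remains: set against B3LYP-D3(BJ)/def2-SVP, ωB97X-D/6-311+G(d,p)//B3LYP-D3(BJ)/def2-SVP raises the barrier, counted from the reactant at its lowest located minimum, by 4.8 kcal/mol; both barriers are in electronic energy in the gas phase.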